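What can be read off the drawing alone? The reactant is `[H]/N=C(/O)C(C)(C)C(N)=O`, with labels `[H]/N=[C:7](/O)[C:2](C)(C)[C:5](N)=[O:8]`. C2 is a quaternary carbon that carries two methyl groups, the imidic acid carbon C7 and the carboxamide carbon C5. C7 bears a hydroxyl group and a doubly bonded nitrogen with its hydrogen. C5 bears an amino group and the doubly bonded oxygen O8. The product is `[H]/N=[C:7](/O)[C:5]1(N)[O:8][C:2]1(C)C`. In it C5, O8 and C2 make up a ring of three atoms, and C7 sits on C5. The bond C2-C7 breaks. The bonds C5-C7 and C2-O8 are the new bonds. The bond C5-O8 drops to a single bond. At the transition state the reacting atoms C2, C5, C7 and O8 form a ring of four atoms.

What would somebody say who has only these drawings? The forecaster reasoned that nothing in the reactant is charged or activated. It reasoned that the step has to pay for the lost conjugation of the amide, for trading the double bond to oxygen against two single bonds of a small ring, and for breaking a carbon-carbon bond at a fully substituted centre. The forecaster concluded that the product should lie high in energy, so the transition state was expected to be late and the barrier very high. As to sequence, the forecaster pictured C7 sliding over to C5 with electron deficiency growing on C2, which the two methyl groups were thought to support. Only then, the forecaster thought, would O8 swing over and close the ring onto C2. The open arrangement in between was expected to have no reason to be a minimum, so the path should run in one stage.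

A sceptic wants conventions settled ahead of any figure. On energies: unless something else is named, an energy here is an electronic energy at B3LYP-D3(BJ)/def2-SVP in the gas phase, and a barrier is counted from the minimum at the reactant end of the path. On bonding: bond orders are Wiberg bond orders in the IAO basis and charges are IAO charges.

Where do the four atoms stand at the reactant end of the bond changes, and what has been paid by then? In the calculation, 1% into the stretch of the path in which the bonds change, the electronic energy at B3LYP-D3(BJ)/def2-SVP in the gas phase stands at 26.6 kcal/mol above the minimum at the reactant end of the path; C5-C7 is 2.21 Å long (bond order 0.04), C2-O8 is 2.38 Å long (0.06), C2-C7 is 1.71 Å long (0.84).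

The next thing to know is where the top lies. The transition state lies at 54% of the stretch of the path in which the bonds change. The blind forecast that the transition state would be late holds: judged by how far the bond changes have come, the transition state is late.

How high is that top? The path's own summit corresponds to a barrier in electronic energy above the minimum at the reactant end of the path at B3LYP-D3(BJ)/def2-SVP in the gas phase that comes to 87.1 kcal/mol. A single-point energy on the same geometry yields a barrier in electronic energy above the minimum at the reactant end of the path at ωB97M-V/def2-TZVP//B3LYP-D3(BJ)/def2-SVP in the gas phase that comes to 87.8 kcal/mol. Set against this height, the blind forecast of 55.0 kcal/mol for the barrier in electronic energy above the minimum at the reactant end of the path at B3LYP-D3(BJ)/def2-SVP in the gas phase was 32.1 kcal/mol too low.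

Which of the bonds to C2 has moved at the summit? The computed bond orders say that at the transition state, C2-C7 is further along than C2-O8. For the whole course, C2-C7 is half changed at 30% of the stretch of the path in which the bonds change, and C2-O8 is half changed at 71% of that stretch. Now the sequence. The blind forecast that C2-C7 would change before C2-O8 along the path holds: along the path C2-O8 lags behind C2-C7.

Does the path pause anywhere between the migration and the ring closure? The forecast that the path would run in one stage holds: the path runs in one stage.

What remains is to look at the ring at the product end: the length of C2-O8, the distance from C2 to C7, and the energy that is still stored there. At that end, 99% into the stretch of the path in which the bonds change, the electronic energy at B3LYP-D3(BJ)/def2-SVP in the gas phase stands at 61.2 kcal/mol above the minimum at the reactant end of the path; C5-C7 is 1.49 Å long (bond order 0.92), C2-O8 is 1.69 Å long (0.77), C2-C7 is 2.51 Å long (0.01).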